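What could the forecaster see, and what was hidden from it? It had the drawn structures: the reactant `C[CH:2](C)[C@:3](C)(O)[CH:8]=O`, and on the other side the two products `C[C:2](C)=[C:3](C)O` and `O=[CH2:8]`. It knew which bonds change. C2-H2 breaks, C3-C8 breaks, C8-H2 forms, and C3-C2 rises to a double bond. It saw no energy, no length and no bond order from any calculation.

How did it get from that to a barrier? The forecaster reasoned that a hydrogen handed between two carbons inside a ring of four reacting atoms could not sit in a linear arrangement. It therefore expected poor orbital alignment and a costly climb, above what a ring of six would ask. The forecaster thought that the two methyl groups on C2 and the hydroxyl group on C3 would soften this somewhat. Where would the saddle point lie between the two sides? The forecaster argued that two sigma bonds would be traded for one pi bond and a weak bond from the formyl carbon to hydrogen, so that the products should lie well above the reactant. It concluded that the transition state would be late. The forecaster pictured C2-H2 as considerably stretched there, and it expected C3-C8 to be largely broken.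

The energies are electronic energies at B3LYP-D3/TZVP in the gas phase, each side as the set optimised it, each molecule on its own: the energies and the saddle point come from the RGD1 data set, which assigned the saddle point to this reaction with a trained classifier and reports no path followed from it at a DFT level. Ours are the bond orders (Wiberg, IAO basis) and the IAO charges, at B3LYP-D3(BJ)/def2-SVP on the set's geometries.

The first thing to be known is the geometry of the four-membered ring of reacting atoms. What is the distance from the hydrogen to the carbon it belongs to in the reactant? The optimised saddle point shows C2-H2 measuring 1.66 Å at the transition state. The forecast of 1.45 Å for C2-H2 is 0.21 Å shorter than the calculated value. How close is the same hydrogen to the formyl carbon? On these two distances, C2-H2 at the transition state, 1.66 Å, is longer than C8-H2, 1.22 Å. Next comes the carbon-carbon bond that is absent in the products. The computed structure has C3-C8 measuring 1.66 Å at the transition state. For this bond, the forecast of 2.15 Å for C3-C8 is 0.49 Å longer than the calculated value.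

A length alone does not say what remains of a bond, and the bond orders have to be asked. On the two breaking bonds, the bond order of C3-C8 at the transition state, 0.74, is larger than that of C2-H2, 0.22. As shares of each bond's whole change: C2-H2 has made 77% of its change in bond order at the transition state, and C3-C8 has made 22% of its change in bond order. For the forming bond, C8-H2 has made 71% of its change in bond order. What of the bond that is drawn double in the enol product? The bond orders show C3-C2 with a bond order of 1.04 at the transition state. Averaging gives one figure for the whole: the three forming and breaking bonds have made 56% of their change in bond order on average. As to where the saddle point stands between the two sides, the blind forecast that the transition state would be late does not hold: the saddle point is central.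

How high do the products stand? The calculation gives a reaction energy that comes to 27.5 kcal/mol. For the way back there is a 33.8 kcal/mol reverse barrier above the separate products. What remains is the forward climb, and here the computed result is a barrier above the reactant that comes to 61.3 kcal/mol. Against that figure, the blind forecast of 70.0 kcal/mol for the barrier lies 8.7 kcal/mol over the calculated value.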